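In `C[C@:3]1(C2CCC2)[CH2:6][O:4][C:5]1=O>>C[C:3](C1CCC1)=[C:5]=O.[CH2:6]=[O:4]`, C3 carries a methyl group and a cyclobutyl group, C6 is a methylene group, and C5 carries a carbonyl oxygen. As drawn, from left to right, this step is a [2+2] cycloreversion of a beta-lactone to a ketene and a carbonyl compound.

How is the reactant built? C3, C6, O4 and C5 make up a four-membered ring: C3 is bonded to C6, C6 to O4, O4 to C5, and C5 back to C3. O4 is the ring oxygen, and C5 is the carbonyl carbon of the ester link. C3 is a quaternary stereocentre, and its four neighbours are the methyl carbon, a carbon of the cyclobutyl group, C6 and C5. The cyclobutyl group is a second four-membered ring, made of carbon alone and attached to C3 through one ring atom.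

Which bonds change? Two opposite edges of the lactone ring are cut: C3-C6 breaks, and O4-C5 breaks. The other two edges remain and change their order. C3-C5 rises to a double bond, and C6-O4 rises to a double bond. The bonds from C3 to the methyl and cyclobutyl groups and the bond from C5 to its carbonyl oxygen are untouched by the step as drawn.

What is new in the products? The ketene `C[C:3](=[C:5]=O)C1CCC1` has C3 as a stereocentre no longer: C3 bears the methyl group, the cyclobutyl group and a double bond to C5, and C5 bears double bonds to C3 and to its oxygen. The other product is formaldehyde, `[CH2:6]=[O:4]`, in which C6 bears two hydrogens and a double bond to O4.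

The geometries come from B3LYP-D3(BJ)/def2-SVP; the barriers, electronic energies in the gas phase, count from the reactant at its lowest located minimum. Between B3LYP-D3(BJ)/def2-SVP and B3LYP-D3(BJ)/def2-TZVP this step's barrier moves by -3.5 kcal/mol: from 60.9 kcal/mol to 57.4 kcal/mol. That move has a median of -2.8 kcal/mol in its class (164 steps computed alike) and runs from -3.6 kcal/mol to -2.3 kcal/mol in eight of ten: this step lies inside that span. A next step of this class computed alike: its barrier at B3LYP-D3(BJ)/def2-SVP plus the class's median, give or take 0.8 kcal/mol, is what to expect at B3LYP-D3(BJ)/def2-TZVP: it held in eight of ten or more of these steps. This step's own sum, 58.1 kcal/mol, misses its barrier at B3LYP-D3(BJ)/def2-TZVP by 0.7 kcal/mol: within the allowance; with nothing added the two barriers lie 3.5 kcal/mol apart; this step is itself among the 164 steps counted. On the same geometries the more reliable ωB97M-V/def2-TZVP gives this step a barrier of 65.2 kcal/mol.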